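`C/[N:5]=[C:3](\N)[C:4](C)(N)[NH:9]C`

The bonds to be made and broken lie among C3, C4, N5 and N9, the labelled atoms of the reaction `C/[N:5]=[C:3](\N)[C:4](C)(N)[NH:9]C>>C[N:5]1[C:3](N)([NH:9]C)[C:4]1(C)N`. The steps classed with this one are steps that start from one molecule, taken from a public data set and computed anew; they share one pattern of bonds with it: two carbon-nitrogen bonds form, a carbon-nitrogen bond breaks and a carbon-nitrogen double bond becomes a single bond. In the steps of one class the same bonds change and the same ones share an atom; the members have at most 10 non-hydrogen atoms. The reactant is an open-chain amidine that carries no formal charge. C3 is double-bonded to N5, which bears a methyl group, and C3 also bears an amino group. C3 and C4 are neighbours. C4 has four bonds to non-hydrogen atoms: to C3, to a methyl group, to an amino group of its own and to N9, the nitrogen of a methylamino group. N9 is bonded to C4 in the reactant and to C3 in the product: C4-N9 breaks and N9-C3 forms. N5 is bonded to C3 alone among the two carbons of the drawn chain, and C4-N5 forms, while C3-N5 drops to a single bond. The new bond from N5 to C4 closes a three-membered ring of N5, C3 and C4, so the product is an aziridine and an isomer of the reactant. In this ring C3 now bears the amino and methylamino groups on four single bonds, C4 bears a methyl and an amino group, and N5 bears its methyl group. The two barriers told here count from the minimum at the reactant end of the path; in this class one molecule passes through the saddle point; all at B3LYP-D3(BJ)/def2-SVP in the gas phase, the geometries and harmonic frequencies too. No vibration is ever at rest; what all of them keep at absolute zero is the zero-point energy, and its change enters the barrier. A correction of -2.7 kcal/mol leads from this step's barrier of 61.4 kcal/mol in electronic energy to 58.7 kcal/mol with zero-point energy. The class is counted over 97 steps: their median correction is -1.9 kcal/mol, and four in five of them fall between -3.4 kcal/mol and -1.0 kcal/mol; the step told here lies inside that range. On a further step of the class take 1.9 kcal/mol off the electronic barrier and keep a margin of 1.5 kcal/mol: that held in at least four of five counted steps. On this step the rule predicts 59.5 kcal/mol, the calculation finds 58.7 kcal/mol, 0.8 kcal/mol away, inside the margin.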